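`CSc1ccc([N:6]=[N+:4]=[N-:8])cc1.C[C:9]#[C:3]Br`

Two new bonds, N6-C9 and N8-C3, have to be made in `CSc1ccc([N:6]=[N+:4]=[N-:8])cc1.C[C:9]#[C:3]Br>>CSc1ccc(-[n:6]2[n:4][n:8][c:3](Br)[c:9]2C)cc1`, and none is drawn as broken. N6 carries the aryl ring with its methylthio group, and N8 is the free end of the azide. C3 bears the bromine and C9 the methyl group. The product has a five-membered ring, with the aryl ring on one nitrogen and the bromine and the methyl group on its two carbons. As drawn, from left to right, this step is a 1,3-dipolar cycloaddition of an azide to an alkyne.

Anyone planning this reaction wants one figure to call the barrier. How high is the saddle point between these two ends? Which kind of energy stands behind the figure, and how far does the figure move when the kind changes?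

For a common footing, energies are given in electronic energy at ωB97M-V/def2-TZVP//B3LYP-D3(BJ)/def2-SVP in the gas phase, unless something else is named, and a barrier is counted from the separated molecules. Start with the bare electronic energy: the calculation gives the step a barrier of 21.1 kcal/mol in electronic energy above the separated molecules at ωB97M-V/def2-TZVP//B3LYP-D3(BJ)/def2-SVP in the gas phase. Zero-point energy is the next kind, and with it the step carries a barrier of 21.7 kcal/mol in electronic energy with zero-point energy above the separated molecules at ωB97M-V/def2-TZVP//B3LYP-D3(BJ)/def2-SVP in the gas phase. Going from electronic energy to electronic energy with zero-point energy at B3LYP-D3(BJ)/def2-SVP in the gas phase moves the barrier, counted from the separated molecules, by 0.6 kcal/mol, which counts as about the same. Enthalpy comes after that, and the step shows a barrier of 21.4 kcal/mol in enthalpy above the separated molecules at ωB97M-V/def2-TZVP//B3LYP-D3(BJ)/def2-SVP in the gas phase. Going from electronic energy to enthalpy at B3LYP-D3(BJ)/def2-SVP in the gas phase moves the barrier, counted from the separated molecules, by 0.3 kcal/mol, which counts as about the same.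

Now free energy enters, first with the plain harmonic treatment of all modes. The step then shows a barrier of 33.1 kcal/mol in free energy (harmonic, 1 atm) above the separated molecules at ωB97M-V/def2-TZVP//B3LYP-D3(BJ)/def2-SVP in the gas phase. Going from electronic energy to free energy (harmonic, 1 atm) at B3LYP-D3(BJ)/def2-SVP in the gas phase raises the barrier, counted from the separated molecules, by 12.0 kcal/mol. The low modes can be treated another way. With the treatment after Grimme the step shows a barrier of 34.3 kcal/mol in free energy (low modes after Grimme, 1 atm) above the separated molecules at ωB97M-V/def2-TZVP//B3LYP-D3(BJ)/def2-SVP in the gas phase. Going from electronic energy to free energy (low modes after Grimme, 1 atm) at B3LYP-D3(BJ)/def2-SVP in the gas phase raises the barrier, counted from the separated molecules, by 13.2 kcal/mol.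

The last choice here is the standard state. The standard state of a free energy names the concentration that each dissolved species is taken to have, a fixed amount per litre. Moved to that footing, the harmonic free energy gives a barrier of 31.2 kcal/mol in free energy (harmonic, 1 M) above the separated molecules at ωB97M-V/def2-TZVP//B3LYP-D3(BJ)/def2-SVP in the gas phase. Going from electronic energy to free energy (harmonic, 1 M) at B3LYP-D3(BJ)/def2-SVP in the gas phase raises the barrier, counted from the separated molecules, by 10.1 kcal/mol. The low-mode treatment on the same footing gives a barrier of 32.4 kcal/mol in free energy (low modes after Grimme, 1 M) above the separated molecules at ωB97M-V/def2-TZVP//B3LYP-D3(BJ)/def2-SVP in the gas phase. Going from electronic energy to free energy (low modes after Grimme, 1 M) at B3LYP-D3(BJ)/def2-SVP in the gas phase raises the barrier, counted from the separated molecules, by 11.3 kcal/mol.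

Where does the step lead? The step has a reaction energy of -66.3 kcal/mol in electronic energy between the minima at the two ends of the path at B3LYP-D3(BJ)/def2-SVP in the gas phase. The step shows a reaction energy of -69.7 kcal/mol in electronic energy between the minima at the two ends of the path at ωB97M-V/def2-TZVP//B3LYP-D3(BJ)/def2-SVP in the gas phase.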